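A: How high is the barrier for this step?

B: Take the drawing before that number: `[Pd+:3](<-[OH:5][B-:1]([c:6]1cccs1)(O)O)([c:4]1[nH]c(=O)c2c(OC(C)(C=C2)C)c1-c1ccc(cc1)C)<-[P:2](c1ccccc1)(c1ccccc1)c1ccccc1>>[Pd:3](<-[OH:5][B:1](O)O)([c:4]1c(-c2ccc(C)cc2)c2OC(C)(C=Cc2c(=O)[nH]1)C)(<-[P:2](c1ccccc1)(c1ccccc1)c1ccccc1)[c:6]1cccs1`. Behind both energies and geometries stands the neural network potential OrbMol v2.

A: What sits on palladium and on boron?

B: Pd3 carries triphenylphosphine through P2. C4 belongs to a pyridone ring, which is fused to a pyran ring bearing geminal methyl groups, and a methylphenyl group sits on the neighbouring ring carbon. O5 is a hydroxyl oxygen shared by Pd3 and B1, and B1 also holds further hydroxyl groups and a thienyl ring. Pd3 carries the positive charge in the drawing, and B1 carries the negative one. At the start C6 is bound to B1 and already reaches the fourth site on Pd3. The step is a transmetalation from a bound boronate.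

A: Tell me the blind forecast.

B: The forecaster saw the thienyl carbon leaning on the open site opposite phosphorus and judged that the closed ring of palladium, oxygen, boron and carbon needed little reorganisation. Boron was already anionic, which led the forecaster to picture the C6-B1 bond as long and polarised. The electron-rich thienyl looked like a very good migrating group, able to donate through its pi system as it shifted, and that pointed to a low barrier. With C6 already touching Pd3, the forecaster placed the saddle fairly early. For the product, the forecaster pictured a full sigma bond from Pd3 to C6, with neutral trigonal boric acid held weakly through O5 and the charge separation quenched. Boron regained planarity, and the thienyl opposite phosphine and the strong carbon donor opposite the weak oxygen ligand looked favourable. The forecaster therefore called the step clearly exothermic, tempered by the loss of the strong boronate oxygen donation to palladium.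

A: What came out of the calculation?

B: The zero is the starting minimum, in gas-phase electronic energy. The step takes a climb of 9.8 kcal/mol to the saddle point. The barrier belongs to a single initial conformer. For the barrier the guess was 8.0 kcal/mol, 1.8 kcal/mol too low. The profile also holds 12.8 kcal/mol for the reverse step. The second minimum sits 3.0 kcal/mol below the first. On the end minus the start the forecaster offered -20.0 kcal/mol, which is 17.0 kcal/mol too low.

A: What happens to the bonds along the way?

B: The bond Pd3-C6 is completed, and C6-B1 is lost. Pd3-C6 passes from 2.33 Å in the starting form to 2.13 Å at the top of the barrier and to 2.03 Å in the final form. The forecast of 2.22 Å for the forming bond at the transition state lay 0.09 Å too long. In the starting form C6-B1 is 1.65 Å, at the top of the barrier 1.98 Å. The guess of 1.87 Å for the breaking bond at the saddle point turned out 0.11 Å too short. B1-O5 passes from 1.54 Å in the starting form to 1.48 Å at the top of the barrier and to 1.41 Å in the final form. Pd3-C4 is 1.97 Å at all three points. Pd3-O5 passes from 2.12 Å in the starting form to 2.14 Å at the top of the barrier. The potential was trained to match ωB97M-V in def2-TZVPD.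

A: How do the ligands lie around the metal?

B: At the top of the barrier the four atoms on Pd3 pair off, C6 across from P2 and O5 across from C4. The angle C4-Pd3-C6 reads 94° at the top of the barrier, against 107° in the starting form and 87° in the final form.

A: What stretch of the chemistry does this cover?

B: This is one step of the cycle, from a complex taken as already formed.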